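What is drawn has to be known before anything else: `C(N1C(S/C(C1=O)=C/c1ccc(cc1)[N+](=O)[O-])=O)NC[C:1]#[CH:9].c1c(F)ccc(C[N:3]=[N+:6]=[N-:2])c1>>[n:6]1[n:3]([cH:9][c:1]([n:2]1)CNCN1C(=O)S/C(C1=O)=C/c1ccc(cc1)[N+](=O)[O-])Cc1ccc(cc1)F`. On the left, the substrate carries a terminal alkyne, with C1 triple-bonded to C9, the hydrogen on C9 and a methylene group on C1. The fluorobenzyl azide has its benzyl carbon on N3, N6 in the middle of the chain and N2 at the outer terminus. On the right stands a triazole ring. Two bonds form, C9-N3 and C1-N2, and both join the alkyne to the azide. In kind, the step is a cycloaddition of an azide to a terminal alkyne that gives the 1,4-triazole.

The forecaster saw the structures, the bonds that change, the method and the questions, but no number. What can be argued about the barrier from that alone? The forecaster reasoned that neither partner was strongly activated. It judged that the nitroarene and its neighbouring ring lay too distant to act electronically. The forecaster thought that a methylene unit insulated the azide from the fluorobenzyl ring. The forecaster argued that the barrier would mainly be the cost of bending the azide and the alkyne. It expected early bonding to repay only part of that cost. It also reasoned that an electronic barrier omitted zero-point and entropy terms. It expected contact between the two large partners at the saddle point to trim the value slightly.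

And the two forming bonds? The forecaster expected C9-N3 to be the shorter one at the saddle point, because C9 would be easy to approach and N3 would carry substantial electron density. C1-N2 should be the longer one, because the substituted carbon C1 would be harder to approach.

How high, then, is the barrier? Numbers mean gas-phase electronic energy, measured from the separated molecules. Both geometries and energies were computed with OrbMol v2 (a neural network potential). The potential approximates ωB97M-V/def2-TZVPD. A small network trained on similar steps at the potential's target DFT level corrected geometries and energies alike. The calculation arrives at a 16.6 kcal/mol barrier, and the blind forecast of 18.0 kcal/mol for the barrier lies 1.4 kcal/mol over the calculated value. The barrier rests on one starting conformer.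

What separates the two sides of the step? Here the calculation yields a reaction energy that comes to -78.9 kcal/mol, between the isolated, relaxed molecules of the two sides.

Next, what remains of the drawn bonds at the transition state? GFN2-xTB provided the Wiberg bond orders and the charges. The azide chain shows an N3-N6 bond order of 1.47 in the transition state and an N6-N2 bond order of 2.08. The alkyne carbons show a C9-C1 bond order of 2.57. The new contacts show a C9-N3 bond order of 0.26 and a C1-N2 bond order of 0.27.

What distances belong to finished bonds? The optimised structures give C9-N3 at 1.35 Å at the product end of the path and a C1-N2 distance of 1.36 Å at the product end of the path.

Now the saddle point itself. Its geometry has C9-N3 of length 2.12 Å at the transition state, and the forecast of 2.03 Å for C9-N3 is 0.09 Å shorter than the calculated value. At the other terminus of the azide stands a C1-N2 distance of 2.13 Å at the saddle point; the forecast of 2.22 Å for C1-N2 is 0.09 Å longer than the calculated value.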